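I look at the drawing first: `[CH:8]#[N+:3][CH2-:4].FC(F)[C:9]1=[CH:2]CCC1>>FC(F)[C@:9]12CCC[C@H:2]1[CH2:4][N:3]=[CH:8]2`. C9 carries the difluoromethyl group. C2, its partner in the double bond, carries one hydrogen. The alkene sits in a five-membered ring. The other molecule is a chain of three heavy atoms: C8 with one hydrogen, N3 with a positive formal charge, and C4, a methylene end with a negative formal charge. I commit to the bonds now. C8-C9 forms and C4-C2 forms. C9-C2 drops to a single bond, and N3-C8 drops from a triple to a double bond. The product has two five-membered rings that share an edge, and C9 is quaternary there.

The step drawn here, read from left to right, is a 1,3-dipolar cycloaddition of a nitrile ylide to an alkene.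

The forecaster reasoned that the substituted C9 would raise the barrier above that of an unsubstituted parent. It thought the cyclic alkene would add to that rise. The forecaster reasoned that the charge-separated dipole would start high in energy. It concluded that the step should release energy. The forecaster thought the quaternary centre at C9 would temper that release.

I need an energy scale now. The level is ωB97M-V/def2-TZVP//B3LYP-D3(BJ)/def2-SVP in the gas phase, the energies are given in electronic energy and a barrier is counted from the separated molecules, unless something else is named.

The climb comes out as a 6.7 kcal/mol barrier above the separated molecules, in electronic energy at ωB97M-V/def2-TZVP//B3LYP-D3(BJ)/def2-SVP in the gas phase. Concerning this height, the blind forecast of 9.0 kcal/mol for the barrier in electronic energy above the separated molecules at ωB97M-V/def2-TZVP//B3LYP-D3(BJ)/def2-SVP in the gas phase lies 2.3 kcal/mol over the calculated value. I take that as my reference and walk through the kinds of energy one at a time.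

Zero-point energy comes next, with an 8.0 kcal/mol barrier above the separated molecules, in electronic energy with zero-point energy at ωB97M-V/def2-TZVP//B3LYP-D3(BJ)/def2-SVP in the gas phase. Enthalpy brings a 7.3 kcal/mol barrier above the separated molecules, in enthalpy at ωB97M-V/def2-TZVP//B3LYP-D3(BJ)/def2-SVP in the gas phase. Then I reach free energy, and I find a 20.3 kcal/mol barrier above the separated molecules, in free energy (harmonic, 1 atm) at ωB97M-V/def2-TZVP//B3LYP-D3(BJ)/def2-SVP in the gas phase. The treatment of the low modes gives a 20.4 kcal/mol barrier above the separated molecules, in free energy (low modes after Grimme, 1 atm) at ωB97M-V/def2-TZVP//B3LYP-D3(BJ)/def2-SVP in the gas phase.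

One choice remains. The standard state of a free energy for dissolved molecules is the reference concentration at which each species is counted. Switching to it gives an 18.4 kcal/mol barrier above the separated molecules, in free energy (harmonic, 1 M) at ωB97M-V/def2-TZVP//B3LYP-D3(BJ)/def2-SVP in the gas phase. With the low modes treated as well, I land on an 18.6 kcal/mol barrier above the separated molecules, in free energy (low modes after Grimme, 1 M) at ωB97M-V/def2-TZVP//B3LYP-D3(BJ)/def2-SVP in the gas phase.

Now I keep the geometries and vary the level. Level after level on the same structures (the saddle point and the minima on both sides, from B3LYP-D3(BJ)/def2-SVP), the barrier in electronic energy above the separated molecules in the gas phase reads 3.4 kcal/mol at B3LYP-D3(BJ)/def2-SVP, 4.7 kcal/mol at M06-2X/6-311+G(d,p), 2.6 kcal/mol at PBE0-D3(BJ)/def2-SVP, 8.4 kcal/mol at ωB97X-D/def2-TZVP and 6.7 kcal/mol at ωB97M-V/def2-TZVP. I compare each against the level of the geometry. Going from B3LYP-D3(BJ)/def2-SVP to M06-2X/6-311+G(d,p)//B3LYP-D3(BJ)/def2-SVP, in electronic energy in the gas phase, raises the barrier, counted from the separated molecules, by 1.3 kcal/mol. The next pairing is this: going from B3LYP-D3(BJ)/def2-SVP to PBE0-D3(BJ)/def2-SVP//B3LYP-D3(BJ)/def2-SVP, in electronic energy in the gas phase, moves the barrier, counted from the separated molecules, by 0.8 kcal/mol: the two values count as about the same. One pairing remains, and going from B3LYP-D3(BJ)/def2-SVP to ωB97X-D/def2-TZVP//B3LYP-D3(BJ)/def2-SVP, in electronic energy in the gas phase, raises the barrier, counted from the separated molecules, by 5.0 kcal/mol.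

Where does the step lead? I find a reaction energy that comes to -66.2 kcal/mol between the minima at the two ends of the path, in electronic energy at B3LYP-D3(BJ)/def2-SVP in the gas phase. I also find a reaction energy that comes to -73.5 kcal/mol between the minima at the two ends of the path, in electronic energy at ωB97M-V/def2-TZVP//B3LYP-D3(BJ)/def2-SVP in the gas phase. The calculation adds a reaction energy that comes to -77.8 kcal/mol between the separate, relaxed molecules of the two sides, in electronic energy at ωB97M-V/def2-TZVP//B3LYP-D3(BJ)/def2-SVP in the gas phase. The blind forecast of -52.0 kcal/mol for the reaction energy in electronic energy between the separate, relaxed molecules of the two sides at ωB97M-V/def2-TZVP//B3LYP-D3(BJ)/def2-SVP in the gas phase lies 25.8 kcal/mol over the calculated value.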